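To make and break in `N=[C:7]=[CH:2][NH2:9].[H]/[N:4]=[CH:6]/CN>>[H]/N=[C:7](\[CH:2]=[N:9]\[H])[CH:6](CN)[NH2:4]`: C7-C6 and N4-H9 form, N9-H9 breaks. A carbon-carbon bond forms, a hydrogen-nitrogen bond forms, a hydrogen-nitrogen bond breaks, a carbon-nitrogen single bond becomes a double bond, a carbon-carbon double bond becomes a single bond and a carbon-nitrogen double bond becomes a single bond: this step and the other members of its class, steps that start from two molecules, taken from a public data set and computed anew, share this pattern of bonds. Membership goes by the changing bonds and by which of them share an atom, not by what else the molecules bear; the largest member has 10 non-hydrogen atoms. The left-hand molecule is a ketenimine. C7 is its central carbon, with two double bonds, one to C2 and one to an unlabelled nitrogen carrying a single hydrogen. C2 bears one hydrogen and the amino nitrogen N9, and H9 is one of the two hydrogens on N9. The right-hand molecule is the imine of aminoacetaldehyde. N4 carries one hydrogen and is double-bonded to C6, and C6 bears one hydrogen and an aminomethyl group. The carbon-carbon link joins the central carbon of the ketenimine to the imine carbon, and H9 has to pass from N9 to N4. At the saddle point the reacting atoms form a ring of six atoms. In the same step C2-C7 drops to a single bond, C2-N9 rises to a double bond and C6-N4 drops to a single bond. In the product the new C7-C6 bond joins the two molecules. C6 is now a saturated carbon bearing N4 as an amino group, with H9 on that nitrogen. C7 and C2 are neighbouring imine carbons, and N9 is now an imine nitrogen with one hydrogen. Electronic energies in the gas phase, barriers from the separated molecules; both levels on geometries from B3LYP-D3(BJ)/def2-SVP. At M06-2X/def2-TZVP this step's barrier is 21.2 kcal/mol, at ωB97M-V/def2-TZVP 22.5 kcal/mol: a move by +1.3 kcal/mol. Of its class 34 steps are computed alike: for them that move has a median of +1.0 kcal/mol, and eight of ten lie between 0.0 kcal/mol and +1.7 kcal/mol: this step lies inside that span. The rule to carry over to a next step of this class computed alike: barrier at M06-2X/def2-TZVP plus the class's median gives the barrier at ωB97M-V/def2-TZVP, within 1.0 kcal/mol for eight of ten or more of the steps counted. If nothing is added, this step's barrier at M06-2X/def2-TZVP is 1.3 kcal/mol off the one at ωB97M-V/def2-TZVP; the class's median added gives a sum of 22.2 kcal/mol, 0.3 kcal/mol away: within the allowance. This step is one of the 34 steps counted.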